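In `CC(C)(C)S(=O)(=O)[N:9]=[S@@:2](C)[CH2:8][CH3:1]>>[CH2:1]=[CH2:8].CC(C)(C)S(=O)(=O)[NH:9][S:2]C`, the bond H1-N9 has to be made, and the bonds H1-C1 and C8-S2 have to be broken. As drawn, from left to right, this step is a syn elimination of a sulfilimine over five centres, the nitrogen taking the beta hydrogen, giving an alkene and a sulfenamide. The left side holds a single molecule, the sulfilimine `[CH3:1][CH2:8][S@:2](C)=[N:9]S(=O)(=O)C(C)(C)C`. Its sulfur S2 carries a methyl group and an ethyl group, attached through C8, and is joined to N9 by a drawn double bond; the stereo mark at S2 gives it one defined configuration. N9 carries a tert-butylsulfonyl group, whose sulfur bears two oxygens. C8 is a methylene carbon between S2 and C1, and C1 is the methyl end of the ethyl group, with H1 as one of its three hydrogens. The right side holds two molecules. One is ethene, `[CH2:1]=[CH2:8]`, made of C1 and C8 with two hydrogens on each; C1-C8 rises to a double bond. The other is the sulfenamide `C[S:2][NH:9]S(=O)(=O)C(C)(C)C`, in which H1 passes from C1 to N9. There N9 bears the former H1, the sulfonyl group and S2, linked by a drawn single bond, and S2 has two neighbours, N9 and the methyl carbon. The geometries come from B3LYP-D3(BJ)/def2-SVP and stay the same at both levels; by reaction energy is meant the difference between the separate, relaxed molecules of the two sides; the comparison is of electronic energies in the gas phase. The reaction energy of this step is 5.5 kcal/mol at M06-2X/def2-TZVP, 5.7 kcal/mol at ωB97M-V/def2-TZVP, a shift of +0.2 kcal/mol. For this class (39 counted steps), the shift has a median of +1.1 kcal/mol, eight of ten from +0.5 kcal/mol to +1.5 kcal/mol; this step, one of those counted, lies under that span. Given a further step of the class, the estimate of the reaction energy at ωB97M-V/def2-TZVP is the value at M06-2X/def2-TZVP plus 1.1 kcal/mol, usually to within 0.6 kcal/mol, as far as that span reaches from the median; that margin is on the change of level alone. Applied to this step, the rule turns 5.5 kcal/mol into 6.6 kcal/mol (plus 1.1 kcal/mol), against 5.7 kcal/mol at ωB97M-V/def2-TZVP; the difference, 0.9 kcal/mol, is outside the margin.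

How often such an estimate holds was counted on some computed cases of the class; for further cases it may hold less often.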